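In `C=C[N:4]=[N+:3]=[N-:1]` the vinyl group sits on N4, N3 is the central nitrogen of the azide chain, and N1 is the terminal nitrogen, which carries no substituent. In the alkene `C[C:5]([N+](=O)[O-])=[CH2:9]` the methyl group and the nitro group both stand on C5, while C9 is an unsubstituted methylene end. A ring closes when N4 bonds to one alkene carbon and N1 bonds to the other, and there are two ways to pair them.

On the substituted carbon at terminal nitrogen path, `C=C[N:4]=[N+:3]=[N-:1].C[C:5]([N+](=O)[O-])=[CH2:9]>>C=C[N:4]1[N:3]=[N:1][C@@:5](C)([N+](=O)[O-])[CH2:9]1`, the new bonds are N4-C9 and N1-C5. On the substituted carbon at substituted nitrogen path, `C=C[N:4]=[N+:3]=[N-:1].C[C:5]([N+](=O)[O-])=[CH2:9]>>C=C[N:4]1[N:3]=[N:1][CH2:9][C@@:5]1(C)[N+](=O)[O-]`, the new bonds are N4-C5 and N1-C9, and the carbon with the nitro group comes to sit on the nitrogen with the vinyl group. N3 gains no new bond to carbon on either path. Each product is a ring of five atoms, three nitrogens and two carbons: `C=CN1C[C@](C)([N+](=O)[O-])N=N1` on the one path and `C=CN1N=NC[C@@]1(C)[N+](=O)[O-]` on the other.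

Three questions are open. How long are the new bonds at each transition state, and how far has each come? How high is each barrier? And what separates the two saddle points, if anything does?

By bond order is meant the Wiberg bond order in the IAO basis, at B3LYP-D3(BJ)/def2-SVP. The path that joins N4 to C9 and N1 to C5 shows 2.06 Å for N4-C9 and 2.23 Å for N1-C5 at the transition state of the substituted carbon at terminal nitrogen path. As for progress, N4-C9 stands at 39% of its change in bond order, and N1-C5 stands at 30% of its change in bond order.

The rival path pairs the atoms the other way, and its reacting atoms form a ring of five atoms at the transition state: N4, N3, N1, C9 and C5. The optimised structure has 2.17 Å for N4-C5 and 2.03 Å for N1-C9 at the transition state of the substituted carbon at substituted nitrogen path. As for progress, N4-C5 stands at 28% of its change in bond order, and N1-C9 stands at 42% of its change in bond order.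

Both paths start from the same azide and the same alkene, and the energies can now be set on one footing. For what follows, barriers are counted from the separated molecules; unless something else is named they are given in electronic energy, in the gas phase, at ωB97M-V/def2-TZVP//B3LYP-D3(BJ)/def2-SVP. Set side by side, the barrier in electronic energy above the separated molecules at ωB97M-V/def2-TZVP//B3LYP-D3(BJ)/def2-SVP in the gas phase on the substituted carbon at substituted nitrogen path, 18.6 kcal/mol, and that on the substituted carbon at terminal nitrogen path, 18.0 kcal/mol, are about the same. How wide is the gap between them? The barrier in electronic energy above the separated molecules at ωB97M-V/def2-TZVP//B3LYP-D3(BJ)/def2-SVP in the gas phase of the substituted carbon at terminal nitrogen path and that of the substituted carbon at substituted nitrogen path lie 0.6 kcal/mol apart, which counts as about the same. Does either path stand apart on this evidence? The substituted carbon at terminal nitrogen path and the substituted carbon at substituted nitrogen path lie too close to name a winner.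

What, then, can be said of the saddle points themselves? Their position along the reaction coordinate is one question, and in the calculation the transition state is early in both paths. The balance between the two new bonds is another. C9, the methylene end, takes part in one new bond on each path, and C5, with its two substituents, takes part in the other. N1-C5 at the transition state of the substituted carbon at terminal nitrogen path, 2.23 Å, is longer than N4-C9, 2.06 Å. N1-C9 at the transition state of the substituted carbon at substituted nitrogen path, 2.03 Å, is shorter than N4-C5, 2.17 Å.

What separates the two rings once they are closed? The reaction energy in electronic energy between the separate, relaxed molecules of the two sides at ωB97M-V/def2-TZVP//B3LYP-D3(BJ)/def2-SVP in the gas phase on the substituted carbon at substituted nitrogen path, -31.8 kcal/mol, and that on the substituted carbon at terminal nitrogen path, -32.0 kcal/mol, are about the same. A second pair of barriers stands beside the first: the barrier in electronic energy above the separated molecules at B3LYP-D3(BJ)/def2-SVP in the gas phase on the substituted carbon at substituted nitrogen path, 12.3 kcal/mol, and that on the substituted carbon at terminal nitrogen path, 12.1 kcal/mol, are about the same.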